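Notes to self on this rearrangement, starting from the drawing of `[H]/N=[C:6](/C[CH:4]=[O:5])[N:9]=O`. C6 is an imine carbon: it carries the nitrogen with its hydrogen, the nitroso group through N9, and a methylene group. That methylene links C6 to C4, the aldehyde carbon, which is double-bonded to O5. The product is `[H]/N=[C:6]1/C[CH:4]1[O:5][N:9]=O`.

Reading the two drawings against each other: C6-C4 forms, and with the methylene between them this closes a three-membered carbon ring in the product. N9-O5 forms, while C6-N9 breaks, so the nitroso group leaves carbon and ends up on oxygen as a nitrite ester. C4-O5 drops to a single bond. The imine stays on C6 and now hangs off the small ring.

At the saddle point the reacting atoms C6, C4, O5 and N9 form a ring of four atoms. All four bond changes happen in the same step.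

Conventions for these notes: the level is B3LYP-D3(BJ)/def2-SVP in the gas phase and the energies are given in electronic energy, unless something else is named; a barrier is counted from the minimum at the reactant end of the path. The saddle point and the minima on both sides were optimised there, and every other level is a single point on those geometries.

Questions to carry through. How high is the climb at the geometry's own level? What is left at the product end? How does the number read at each of the other levels?

For the climb, the optimisation level yields a barrier of 62.5 kcal/mol in electronic energy above the minimum at the reactant end of the path at B3LYP-D3(BJ)/def2-SVP in the gas phase. The product end of the path comes with a 38.1 kcal/mol reaction energy in electronic energy between the minima at the two ends of the path at B3LYP-D3(BJ)/def2-SVP in the gas phase.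

Next, the same method with the dispersion term taken off, which has a barrier of 62.3 kcal/mol in electronic energy above the minimum at the reactant end of the path at B3LYP/def2-SVP//B3LYP-D3(BJ)/def2-SVP in the gas phase. On that term, at B3LYP-D3(BJ)/def2-SVP, in electronic energy, the D3(BJ) dispersion term moves the barrier, counted from the minimum at the reactant end of the path, by 0.2 kcal/mol, which counts as about the same. The reaction energy here is a 37.0 kcal/mol reaction energy in electronic energy between the minima at the two ends of the path at B3LYP/def2-SVP//B3LYP-D3(BJ)/def2-SVP in the gas phase.

Then the first of the two remaining levels. The single points there come out as a barrier of 70.7 kcal/mol in electronic energy above the minimum at the reactant end of the path at M06-2X/def2-TZVP//B3LYP-D3(BJ)/def2-SVP in the gas phase. As a shift, set against B3LYP-D3(BJ)/def2-SVP, M06-2X/def2-TZVP//B3LYP-D3(BJ)/def2-SVP raises the barrier, counted from the minimum at the reactant end of the path, by 8.2 kcal/mol, both in electronic energy in the gas phase. Between the two ends I note a 36.9 kcal/mol reaction energy in electronic energy between the minima at the two ends of the path at M06-2X/def2-TZVP//B3LYP-D3(BJ)/def2-SVP in the gas phase.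

Finally the other one, where the calculation finds a barrier of 70.2 kcal/mol in electronic energy above the minimum at the reactant end of the path at ωB97M-V/def2-TZVP//B3LYP-D3(BJ)/def2-SVP in the gas phase. Its product end stands at a 37.5 kcal/mol reaction energy in electronic energy between the minima at the two ends of the path at ωB97M-V/def2-TZVP//B3LYP-D3(BJ)/def2-SVP in the gas phase. As a shift, set against B3LYP-D3(BJ)/def2-SVP, ωB97M-V/def2-TZVP//B3LYP-D3(BJ)/def2-SVP raises the barrier, counted from the minimum at the reactant end of the path, by 7.7 kcal/mol, both in electronic energy in the gas phase.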